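Start with what the forecaster saw and thought about first, the two structures and the product they give: `Fc1ccc([C:1]#[N+:6][O-:7])cc1.COC[C:3]#[CH:9]>>COC[c:3]1[o:7][n:6][c:1](-c2ccc(F)cc2)[cH:9]1`. As drawn, from left to right, this step is a 1,3-dipolar cycloaddition of a nitrile oxide to an alkyne. Partner A is `[O-:7][N+:6]#[C:1]c1ccc(F)cc1`, which bears C1, N6 and O7, and partner B is `[CH:9]#[C:3]COC`, which bears C3 and C9.

What can you read off the drawing? C1 carries the fluorinated benzene ring, and O7 is bonded to N6. C3 carries the methoxymethyl group, and C9 is the terminal alkyne carbon with its hydrogen. Two bonds must form, C1-C9 and O7-C3. The product carries a five-membered ring holding O7, N6, C1, C9 and C3.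

Now think as the forecaster did, with nothing but these structures in hand. How hard should this step be? The forecaster reasoned that the aryl group on C1 would lower the reactivity of partner A somewhat. It judged that the methoxymethyl group would leave partner B close to a plain terminal alkyne. It reasoned that two molecules merging into one would pay an entropy penalty on top of the electronic barrier. The forecaster concluded with a single figure for the free-energy barrier.

What about the lengths? The forecaster reasoned that C1 and C9 would carry the larger orbital coefficients. It thought the oxygen end would be the more reluctant partner. The forecaster concluded with a separate figure for each of the two forming bonds. And the look of the transition state? The forecaster pictured both forming distances as long against the final bonds. It expected partner B to be only mildly bent. The forecaster concluded that a strongly exergonic step would have an early transition state.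

Now for the calculation, one question at a time. How high is the climb? Unless something else is named, barriers are counted from the separated molecules and given in free energy (harmonic, 1 atm), in the gas phase, at ωB97M-V/def2-TZVP//B3LYP-D3(BJ)/def2-SVP. The calculation first offers a barrier that comes to 8.9 kcal/mol in electronic energy above the separated molecules at B3LYP-D3(BJ)/def2-SVP in the gas phase. The figure to carry forward is a barrier that comes to 25.0 kcal/mol in free energy (harmonic, 1 atm) above the separated molecules at ωB97M-V/def2-TZVP//B3LYP-D3(BJ)/def2-SVP in the gas phase. The blind forecast of 24.0 kcal/mol for the barrier in free energy (harmonic, 1 atm) above the separated molecules at ωB97M-V/def2-TZVP//B3LYP-D3(BJ)/def2-SVP in the gas phase came out 1.0 kcal/mol too low, which counts as a hit. The step as a whole carries a reaction energy of -68.6 kcal/mol in free energy (harmonic, 1 atm) between the separate, relaxed molecules of the two sides at ωB97M-V/def2-TZVP//B3LYP-D3(BJ)/def2-SVP in the gas phase.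

How do you know the structure at the top is a saddle point? The optimised geometry has a single imaginary frequency of 418i cm-1. Along the path the bonds change in one stage. What moves in that mode? Of the stretching of the two forming bonds in the imaginary mode, C1-C9 makes up 71%.

Where does the new carbon-carbon bond end up? Its end point is a C1-C9 distance of 1.43 Å at the product end of the path, and the structure at the transition state has a C1-C9 distance of 2.21 Å at the transition state. The forecast of 2.20 Å for C1-C9 came out 0.01 Å too short, which counts as a hit. And the carbon-oxygen bond? The path finishes with an O7-C3 distance of 1.34 Å at the product end of the path, while the transition state has an O7-C3 distance of 2.37 Å at the transition state. The forecast of 2.52 Å for O7-C3 came out 0.15 Å too long, which counts as a hit.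

What does reaching that geometry cost each partner? The electronic distortion energy of partner B at B3LYP-D3(BJ)/def2-SVP in the gas phase, 5.1 kcal/mol, is smaller than that of partner A, 16.6 kcal/mol. Against that cost stands an electronic interaction energy of -12.9 kcal/mol between the two distorted partners at the transition state at B3LYP-D3(BJ)/def2-SVP in the gas phase. Which pair of frontier orbitals lies nearer? The gap from the HOMO of partner B to the LUMO of partner A at B3LYP-D3(BJ)/def2-SVP, 5.8 eV, is smaller than the gap from the HOMO of partner A to the LUMO of partner B at B3LYP-D3(BJ)/def2-SVP, 7.1 eV.

Lengths are one measure, and you can add two others: the bond orders are of Wiberg's kind, in the IAO basis and the charges are IAO charges, at B3LYP-D3(BJ)/def2-SVP. Has charge passed between the partners? The transition state has a net charge of 0.00 e on partner A at the transition state and a net charge of 0.00 e on partner B at the transition state. And O7 itself? Beside a charge of -0.37 e on O7 at the reactant end of the path stands a charge of -0.32 e on O7 at the transition state.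

Now the bonds already present in the partners, where the transition state shows a bond order of 1.42 for N6-O7, a bond order of 2.08 for C1-N6 and a bond order of 2.61 for C9-C3. How far have the new bonds come? The calculation has a bond order of 0.27 for C1-C9 and a bond order of 0.18 for O7-C3. Against the whole path, C1-C9 stands at 22% of its change in bond order, and O7-C3 stands at 15% of its change in bond order. On average the two forming bonds stand at 19% of their change in bond order, with a synchronicity of 0.83 at the transition state. The blind forecast that the transition state would be early holds: the transition state is early.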